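Notes to self on `CN1CCC[C@@H](c2ccc(cc2)C[N:4](CC(C)C)C)C1.C[CH2:2][Br:1]>>CC(C)C[N@+:4](C)(Cc1ccc([C@@H]2CCCN(C)C2)cc1)[CH2:2]C.[Br-:1]`.

The forecaster thought that the lone pair on N4 would attack C2 from the back and push bromide out in a single inversion. It reasoned that two neutral partners would become a cation and an anion, so the cost of that separation would fall on the electronics of the step and on the attraction inside the ion pair. From that the forecaster concluded that the carbon-bromine bond should be strongly stretched at the saddle point and that the new nitrogen-carbon bond should be fairly short. It argued that the methyl, benzyl and isobutyl groups on N4 and the methyl group on C2 would push the barrier up. The forecaster also expected those groups to hold N4 farther from C2 than a methyl transfer would. It assumed that the alkyl groups and the aryl framework would partly offset this by easing the positive charge on N4. The forecaster reasoned that bromide would be a good leaving group and that this should help the barrier. Out of all this the forecaster inferred one figure for the barrier and one for each changing bond at the saddle point.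

As drawn, the step is a displacement of halide from an alkyl halide by a tertiary amine.

Reading the drawing again for my own use: N4 bears a methyl group, an isobutyl group and a benzyl group. The para position of that benzene ring carries a six-membered ring with a second nitrogen in it. Two bonds are at stake: N4-C2 forms and C2-Br1 breaks.

Now the calculation. The energies and structures are those of a neural network potential, OrbMol v2. The zero is the complex of the two partners, with gas-phase electronic energy, if nothing else is said.

Energy comes first. For this attack on the bromoethane the calculation shows a barrier of 29.3 kcal/mol. The blind guess of 25.0 kcal/mol for the barrier proved 4.3 kcal/mol too low. One initial conformer stands behind the barrier.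

On to the geometry. Bond orders (Wiberg) and charges are from GFN2-xTB. The saddle point carries a bond order of 0.35 for N4-C2 at the saddle point and a bond order of 0.53 for C2-Br1.

The breaking bond comes next, with the optimised structures giving C2-Br1 measuring 1.95 Å at the start of the path and C2-Br1 measuring 2.52 Å at the saddle. The forecast of 2.52 Å for C2-Br1 was right to the printed digit.

For the new bond, the computed structures show N4-C2 of length 1.51 Å at the product end of the path and N4-C2 measuring 2.01 Å in the transition state. The guess of 2.08 Å for N4-C2 was 0.07 Å too long. The potential imitates ωB97M-V in def2-TZVPD.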